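Question: which bonds change in the step `O=C[C@@H]1C[C@@H:1]1[OH:5]>>[H][H].O=C[C@@H]1C[C:1]1=[O:5]`, and what does its barrier come to? Sorted by what happens to the bonds, this step stands with steps that start from one molecule, from two public data sets, recomputed alike, in which likewise a hydrogen-hydrogen bond forms, a carbon-hydrogen bond breaks, a hydrogen-oxygen bond breaks and a carbon-oxygen single bond becomes a double bond. Of a structure only the changing bonds, and which of them have an atom in common, decide on membership; 9 non-hydrogen atoms is the largest member's size.

The bonds to be made and broken are these: H5-H1 forms, C1-H1 breaks, O5-H5 breaks, and O5-C1 rises to a double bond. The starting molecule is a cyclopropanol with a formyl group on a neighbouring ring carbon. Its three-membered ring holds C1, a methylene carbon and the carbon that carries the formyl group. C1 bears H1 and the hydroxyl oxygen O5, and O5 bears H5. The two hydrogens that pair up therefore stand on neighbouring atoms, C1 and O5. C1 and the carbon carrying the formyl group are the two stereocentres drawn in the reactant. At the saddle point, C1, H1, H5 and O5 form a ring of four atoms. Two molecules come out of the step: a hydrogen molecule made of H5 and H1, and a cyclopropanone with its new carbonyl group at C1. C1 now bears O5 by a double bond, besides its two ring neighbours, and O5 is a terminal oxygen. The carbon carrying the formyl group now stands between two carbonyl carbons.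

Both barriers are electronic energies in the gas phase, counted from the minimum at the reactant end of the path, on geometries from B3LYP-D3(BJ)/def2-SVP. -0.2 kcal/mol: by so much this step's barrier moves from B3LYP/def2-SVP, 96.8 kcal/mol, to B3LYP-D3(BJ)/def2-SVP, 96.6 kcal/mol. Over 106 steps of the class, computed alike, that change has a median of -0.5 kcal/mol; its middle eight tenths run from -1.0 kcal/mol to -0.3 kcal/mol: this step lies over the upper end of that span. A small median move, -0.5 kcal/mol: the allowance is what to mind; the barrier at B3LYP-D3(BJ)/def2-SVP of a next step computed alike is estimated by its barrier at B3LYP/def2-SVP with the class's median added, give or take 0.5 kcal/mol: eight of ten or more of the counted steps lay inside. For this step the sum of 96.8 kcal/mol and the median is 96.3 kcal/mol; the barrier at B3LYP-D3(BJ)/def2-SVP is 96.6 kcal/mol, 0.3 kcal/mol away, within the allowance; without the median the distance is 0.2 kcal/mol; for this one step adding the median widens the miss; the allowance is the longer of the span's two sides from the median, so a step beyond the end nearer the median can still lie within the allowance. This step belongs to the 106 steps counted.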